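`C[C:4](C)=[S+:5][O-:7].CC(=O)OCC[C:1]#[CH:6]`

Here are the bonds you have to make, C4-C1 and O7-C6, in the reaction as drawn: `C[C:4](C)=[S+:5][O-:7].CC(=O)OCC[C:1]#[CH:6]>>CC(=O)OCC[C:1]1=[CH:6][O:7][S:5][C:4]1(C)C`. And what has to give way? C4-S5 drops to a single bond, and C1-C6, drawn triple in the open chain, is drawn double in the product. S5-O7 is drawn single on both sides. Look at the atoms as well. C4 carries two methyl groups, C6 carries a hydrogen, and C1 carries the two-carbon chain that leads to the ester group. S5 bears the formal positive charge and O7 the formal negative one, and the product has neither. Its ring has five atoms: C1, C6, O7, S5 and C4.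

As drawn, from left to right, this step is a 1,3-dipolar cycloaddition of a sulfine (a thiocarbonyl oxide) to an alkyne.

The calculation locates a saddle point for this step. There, C4, S5, O7, C6 and C1 form the ring of five reacting atoms. That saddle point and the minima on both sides were optimised at B3LYP-D3(BJ)/def2-SVP, and every other level here is a single point on those geometries. Two questions are open. How high is the barrier? And what does a change of level do to that number? For what comes next, unless something else is named, barriers are counted from the separated molecules and given in electronic energy, in the gas phase, at B3LYP-D3(BJ)/def2-SVP.

Take the shifts before the barriers. Begin with the level that keeps the functional and has another basis set. In the calculation, with B3LYP-D3(BJ)/def2-SVP as the reference, B3LYP-D3(BJ)/6-31G(d)//B3LYP-D3(BJ)/def2-SVP moves the barrier, counted from the separated molecules, by no more than 0.2 kcal/mol, in electronic energy in the gas phase: the two values count as about the same. Now a level that differs in both functional and basis set. Here, with B3LYP-D3(BJ)/def2-SVP as the reference, PBE0-D3(BJ)/def2-TZVP//B3LYP-D3(BJ)/def2-SVP gives a barrier, counted from the separated molecules, that is 8.1 kcal/mol higher, in electronic energy in the gas phase. One level remains, again with another functional. For this one, with B3LYP-D3(BJ)/def2-SVP as the reference, ωB97X-D/def2-TZVP//B3LYP-D3(BJ)/def2-SVP gives a barrier, counted from the separated molecules, that is 13.8 kcal/mol higher, in electronic energy in the gas phase.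

What are the barriers themselves? Keep the same order, starting from the level of the geometry. The calculation gives a barrier that comes to 14.4 kcal/mol above the separated molecules, in electronic energy at B3LYP-D3(BJ)/def2-SVP in the gas phase. Then comes a barrier that comes to 14.2 kcal/mol above the separated molecules, in electronic energy at B3LYP-D3(BJ)/6-31G(d)//B3LYP-D3(BJ)/def2-SVP in the gas phase. Next you have a barrier that comes to 22.5 kcal/mol above the separated molecules, in electronic energy at PBE0-D3(BJ)/def2-TZVP//B3LYP-D3(BJ)/def2-SVP in the gas phase. The list closes with a barrier that comes to 28.2 kcal/mol above the separated molecules, in electronic energy at ωB97X-D/def2-TZVP//B3LYP-D3(BJ)/def2-SVP in the gas phase.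

And the far end of the path, where the ring stands finished? What separates it from the two starting molecules? The geometry's own level yields a reaction energy that comes to -58.8 kcal/mol between the separate, relaxed molecules of the two sides, in electronic energy at B3LYP-D3(BJ)/def2-SVP in the gas phase. Beside it stands a reaction energy that comes to -57.8 kcal/mol between the separate, relaxed molecules of the two sides, in electronic energy at B3LYP-D3(BJ)/6-31G(d)//B3LYP-D3(BJ)/def2-SVP in the gas phase. Then you meet a reaction energy that comes to -47.1 kcal/mol between the separate, relaxed molecules of the two sides, in electronic energy at PBE0-D3(BJ)/def2-TZVP//B3LYP-D3(BJ)/def2-SVP in the gas phase. Last comes a reaction energy that comes to -44.1 kcal/mol between the separate, relaxed molecules of the two sides, in electronic energy at ωB97X-D/def2-TZVP//B3LYP-D3(BJ)/def2-SVP in the gas phase.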